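`COC(=O)c1ccc([C:5]2=[C:4](Cl)[C:1](=O)[C:7](=[O:3])[N:8]2C)cc1>>COC(=O)c1ccc(/[C:5]([C:4](Cl)=[C:1]=O)=[N:8]\C)cc1.[C-:7]#[O+:3]`

`C[N:8]1[C:7](=[O:3])[C:1](=O)[C:4](Cl)=[C:5]1c1c(F)c(F)c(F)c(F)c1F>>C/[N:8]=[C:5](\c1c(F)c(F)c(F)c(F)c1F)[C:4](Cl)=[C:1]=O.[C-:7]#[O+:3]`

Each of the two reactions drawn here, read from left to right, is a loss of carbon monoxide from a pyrrole-2,3-dione to an imidoylketene.

One thing differs between the two drawings: the aryl group on C5, a 4-(methoxycarbonyl)phenyl ring in the 4-(methoxycarbonyl)phenyl member and a pentafluorophenyl ring in the pentafluorophenyl member. Everything else is shared, which saves me writing it out twice.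

Each reactant is a five-membered ring made of N8, C7, C1, C4 and C5. N8 carries a methyl group. C7 is an amide carbonyl carbon bearing O3, and C1 is the ketone carbonyl carbon beside it. C4 carries chlorine, and C4 and C5 share the ring's double bond.

Two bonds break, N8-C7 and C7-C1, and no new bond forms between separate atoms. C7 leaves with O3 as carbon monoxide, and the ring is open. In the remaining fragment, N8-C5 rises to a double bond, C1-C4 rises to a double bond, and C4-C5 drops to a single bond; in the carbon monoxide, C7-O3 rises to a triple bond. The products are carbon monoxide and an open-chain imidoylketene: C5 is the imine carbon, with the methyl group still on N8, and C4 is the ketene carbon that keeps its chlorine.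

The changed ring stays on C5 throughout. C5 is at neither end of a breaking bond, but it is directly bonded to N8, which is an end of N8-C7. In the 4-(methoxycarbonyl)phenyl member, the ester group stands para to C5 on that ring. In the pentafluorophenyl member, fluorine occupies all five free ring positions.

The two barriers have the same kind of zero: the reactant at its lowest located minimum; each structure is the one optimised at B3LYP-D3(BJ)/def2-SVP, whatever the level of its energy; two barriers that lie 1.0 kcal/mol or less apart count as too close to call; electronic energy and the gas phase apply to every barrier here. At B3LYP-D3(BJ)/def2-SVP one finds a barrier of 50.4 kcal/mol for the 4-(methoxycarbonyl)phenyl member and of 48.2 kcal/mol for the pentafluorophenyl member; the gap is 2.2 kcal/mol, and the lower barrier is the pentafluorophenyl member's. The barriers at ωB97M-V/def2-TZVP are 47.4 kcal/mol for the 4-(methoxycarbonyl)phenyl member and 45.6 kcal/mol for the pentafluorophenyl member: the pentafluorophenyl member has the lower barrier, by 1.8 kcal/mol. From B3LYP-D3(BJ)/def2-SVP to ωB97M-V/def2-TZVP the 4-(methoxycarbonyl)phenyl member's barrier moves by -3.0 kcal/mol and the pentafluorophenyl member's by -2.6 kcal/mol: the gap (the pentafluorophenyl member's barrier less the 4-(methoxycarbonyl)phenyl member's) goes from -2.2 kcal/mol to -1.8 kcal/mol and so moves by 0.4 kcal/mol. Across 202 counted pairs of 139 reactions in this class, 2.7 kcal/mol is the median size of a barrier's move and 0.5 kcal/mol that of a gap's; eight of ten gaps move by 1.0 kcal/mol or less; where the gap is called at B3LYP-D3(BJ)/def2-SVP, in 139 pairs, the order holds at ωB97M-V/def2-TZVP in 118, turns in none and is too close to call in 21; this pair is one of those counted. As for a further pair of this class, carry the gap over from B3LYP-D3(BJ)/def2-SVP to ωB97M-V/def2-TZVP unchanged and allow 1.0 kcal/mol, which covers eight cases of ten; a barrier by itself moves by 2.7 kcal/mol in the median, at least twice as far as a gap (0.5 kcal/mol); the 1.0 kcal/mol comes from the spread of the gaps' moves and says nothing of the error of either level. For this pair the gap's move is 0.4 kcal/mol: within the 1.0 kcal/mol that covers eight cases of ten; and the order stands: the lower barrier is the pentafluorophenyl member's at B3LYP-D3(BJ)/def2-SVP and at ωB97M-V/def2-TZVP.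

How often such an estimate holds was counted on some computed cases of the class; for further cases it may hold less often.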